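Which bonds change in the step `Fc1ccc(/[N:6]=[CH:3]/c2cccc(F)c2C(F)(F)F)cc1.C/[CH:5]=[CH:2]/[N:7]1CCC[C@H]1[C:4](=O)[OH:10]>>C[C@@H:5]([C@H:3](c1cccc(F)c1C(F)(F)F)[NH:6]c1ccc(F)cc1)/[CH:2]=[N+:7]1\CCC[C@H]1[C:4](=O)[O-:10]`, what does its transition state look like, and how high is the barrier? OrbMol v2, a neural network potential, gave the numbers.

In the substrate C3 is the imine carbon: it bears one hydrogen and an aryl ring with an ortho trifluoromethyl group and a fluorine next to that group, and it is double-bonded to N6, which bears a para-fluorophenyl ring. In the propanal proline enamine C5 bears a methyl group and is double-bonded to C2, and C2 is bonded to N7, the nitrogen of a five-membered ring. The ring carbon next to N7 bears the carboxylic acid group, where C4 carries O10 and O10 carries H10.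

As drawn, the step is an addition of a proline enamine to an imine.

Two bonds form, C3-C5 and N6-H10, and one breaks, H10-O10. C2-C5 drops to a single bond, N6-C3 drops to a single bond and N7-C2 rises to a double bond. In the product N7 carries a formal positive charge and O10 a formal negative charge.

From the structures one would expect negative charge to build on N6 as C5 attacks, and that charge should draw the proton across from O10. The forecaster reasoned that this internal acid activation should avoid uncompensated charge separation and keep the barrier down. The forecaster judged that the fluorinated aryl ring should make C3 more electrophilic. It expected the enamine's loss of conjugation and the developing charge on N7 to raise the barrier. The forecaster pictured a shared proton at the transition state, with H10-O10 strongly stretched and N6-H10 of similar length or slightly shorter.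

Now the calculation. GFN2-xTB supplied the Wiberg bond orders. In the reactant the acid group has H10-O10 at 0.99 Å at the reactant end of the path. The saddle point shows C3-C5 at 2.34 Å and N6-H10 at 1.05 Å and H10-O10 at 1.69 Å at the transition state. On the bond to nitrogen, the forecast of 1.24 Å for N6-H10 was 0.19 Å too long. The forecast of 1.27 Å for H10-O10 was 0.42 Å too short. In the product the two new bonds appear as N6-H10 at 1.02 Å at the product end of the path and C3-C5 at 1.58 Å.

Returning to the saddle point, its bond orders give C3-C5 with a bond order of 0.25 at the transition state, N6-H10 with a bond order of 0.81 and H10-O10 with a bond order of 0.07. Around these bonds the transition state has C2-C5 with a bond order of 1.44, N7-C2 with a bond order of 1.37 and N6-C3 with a bond order of 1.39. At the carboxyl group it has O10-C4 with a bond order of 1.42.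

That leaves the height of the step.

The zero is the complex of the two partners, the scale gas-phase electronic energy, unless said otherwise.

The step has a barrier that comes to 19.6 kcal/mol. Only one starting conformer was followed. The blind forecast of 12.0 kcal/mol for the barrier was 7.6 kcal/mol too low. Last comes a reaction energy that comes to 2.2 kcal/mol between the minima at the two ends of the path. One correction fitted to DFT is in the numbers, the saddle point lowered by three tenths of a kcal/mol. The potential copies ωB97M-V/def2-TZVPD.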